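Which bonds have to be made and broken in `C/[N:4]=[C:6](\c1ccc(-c2ccccc2)cc1)[N:9]=[N+:8]=[N-:2]>>C[n:4]1[c:6](-c2ccc(-c3ccccc3)cc2)[n:9][n:8][n:2]1`? N4-N2 forms, and it is the one new bond of the step; no bond breaks outright. Among the bonds already present, C6-N9 rises to a double bond, and N4-C6 and N9-N8 drop to single bonds.

What does the reactant carry at these atoms? C6 bears three groups: the biphenyl group, N4 with its methyl group, joined to C6 by a double bond, and the azide chain, joined to C6 through N9. That chain runs from N9 through N8 to N2, with a formal positive charge on N8 and a formal negative charge on N2.

Can the two ends reach each other? As drawn, the methyl group on N4 stands on the same side of the double bond as the biphenyl group. The azide chain stands on the other side, opposite the methyl group. N4 and N2 are the two ends of one unbranched run of atoms: N4, C6, N9, N8, N2.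

What does the new bond make of them? Joining N4 to N2 closes that run on itself. No atom leaves and none comes in, so the step is the isomerisation of a single molecule. The methyl group stays on N4 and the biphenyl group stays on C6. The product is a tetrazole, a five-membered ring of four nitrogens and one carbon. As drawn, it bears no formal charges.

How high is the barrier to this closure?

No structure was relaxed in a solvent: each number there rests on single points at the gas-phase geometries and is set against the gas phase; energies are electronic, at B3LYP-D3(BJ)/def2-SVP, the barrier counted from the minimum at the reactant end of the path; 0.5 kcal/mol or less counts as about the same. The calculation finds for this step a barrier of 13.0 kcal/mol in the gas phase.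

For acetonitrile, the conductor-like model lowers the barrier by 0.7 kcal/mol; SMD lowers it by 1.3 kcal/mol. For toluene, the conductor-like model lowers the barrier by 0.3 kcal/mol; SMD lowers it by 1.0 kcal/mol: the first counts as about the same as in the gas phase. In the conductor-like model the barrier comes out about the same in acetonitrile and in toluene: 0.4 kcal/mol apart.

Charges are IAO charges. The labelled atoms are N4, C6, N9, N8 and N2, the atoms of the run as drawn, and the bonds that change at them are N4-N2, C6-N9, N4-C6, N9-N8 and N8-N2. Signs aside, the labelled atoms bear 0.24 e less charge at the transition state than at the reactant end of the path. Of every 100 steps computed alike whose labelled atoms bear over 0.10 e less charge, signs aside, at the transition state, acetonitrile in the conductor-like model lowers the barrier in 31, leaves it about the same in 36 and raises it in 33: this step is one of the 31 with the lower barrier; in SMD acetonitrile lowers this step's barrier.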